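`c1ccc([N+:3](=[CH2:4])[O-:1])cc1.Fc1cc(F)cc([C:6]#[CH:9])c1`

Five atoms make up the ring in which the bonds change: O1, N3, C4, C6 and C9. A sceptic starts with what is drawn, and with nothing else: `c1ccc([N+:3](=[CH2:4])[O-:1])cc1.Fc1cc(F)cc([C:6]#[CH:9])c1>>Fc1cc(F)cc([C:6]2=[CH:9][O:1][N:3](c3ccccc3)[CH2:4]2)c1`. As drawn, from left to right, this step is a 1,3-dipolar cycloaddition of a nitrone to an alkyne.

Check the left side. N3 carries a phenyl ring, the methylene carbon C4 and the oxygen O1; the formal positive charge stands on N3, the formal negative charge on O1. In the second molecule, C6 bears a phenyl ring with two fluorine atoms, and C9 is the terminal carbon of the triple bond. Now walk round the new ring on the right: O1 is joined to N3, N3 to C4, C4 to C6, C6 to C9, and C9 to O1. C4-C6 and O1-C9 are the two new bonds. C4-N3 drops to a single bond. C6-C9 is drawn triple on the left and double on the right. The drawing thus fixes which end meets which: C4 meets the carbon that bears the fluorinated ring, O1 the terminal carbon. What it leaves unsaid is the energy and the timing, and those belong to the calculation.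

Two conventions are needed before any number is trusted. Unless the sentence names something else, read every energy as electronic energy at B3LYP-D3(BJ)/def2-SVP in the gas phase and every barrier as measured from the complex of the two partners. Bond orders are Wiberg bond orders in the IAO basis and charges are IAO charges.

How far apart do C4 and C6 stand, and O1 and C9, near the start? 1% into the stretch of the path in which the bonds change, the electronic energy at B3LYP-D3(BJ)/def2-SVP in the gas phase stands at 7.0 kcal/mol above the complex of the two partners; C4-C6 is 2.77 Å long (bond order 0.04), O1-C9 is 2.47 Å long (0.07).

Where, then, is the transition state? The transition state comes at 40% of the stretch of the path in which the bonds change. How high is the barrier there? The calculation gives a 14.6 kcal/mol barrier in electronic energy above the complex of the two partners at B3LYP-D3(BJ)/def2-SVP in the gas phase. Beside it stands a 17.0 kcal/mol barrier in electronic energy above the complex of the two partners at ωB97M-V/def2-TZVP//B3LYP-D3(BJ)/def2-SVP in the gas phase.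

Is that transition state early or late, judged by the bonds themselves? Early or late is judged here by the bond orders: on average the two forming bonds have come 30% of their way at the transition state (early under 40%, late over 60%), which makes it early; the place on the way, in per cent of the stretch, is a second measure. Which of the two new bonds has come further at that point? At the transition state, O1-C9 and C4-C6 are about equally far along.

One saddle point proves little about the whole path, though. Do O1-C9 and C4-C6 really change as a pair, or one after the other? Along the path O1-C9 and C4-C6 change together. Where does each of them pass the midpoint of its change? C4-C6 has made half of its change by 54% of the stretch of the path in which the bonds change, and O1-C9 has made half of its change by 53% of that stretch.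

And how long are C4-C6 and O1-C9 near the close of the stretch? 96% into the stretch of the path in which the bonds change, the electronic energy at B3LYP-D3(BJ)/def2-SVP in the gas phase stands at 33.6 kcal/mol below the complex of the two partners; C4-C6 is 1.55 Å long (bond order 0.95), O1-C9 is 1.40 Å long (1.02). The path goes on beyond the point at 96% of that stretch: the energy there is still 13.0 kcal/mol above the minimum at the product end of the path. For the step as a whole, the calculation finds a reaction energy of -46.6 kcal/mol in electronic energy between the minima at the two ends of the path at B3LYP-D3(BJ)/def2-SVP in the gas phase.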